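At the reactant end of the path, before any bond has started to change, there are two separate molecules, and the reaction as drawn is `COc1ccc([C:4](=[O:1])[CH:3]=[C:2]=[O:7])cc1.FC(F)(F)[CH:8]=[O:9]>>COc1ccc([C:4]2=[CH:3][C:2](=[O:7])[O:9][C@@H:8](C(F)(F)F)[O:1]2)cc1`. As drawn, from left to right, this step is a [4+2] cycloaddition of an alpha-oxoketene with a carbonyl compound to a 1,3-dioxin-4-one.

What does the ketene partner hold? In `COc1ccc([C:4](=[O:1])[CH:3]=[C:2]=[O:7])cc1`, C2 is the central carbon of the ketene unit, with double bonds to O7 and to C3. C3 carries one hydrogen and links C2 to C4. C4 is a carbonyl carbon with a double bond to O1. Read from one end, O1, C4, C3 and C2 make a stretch of four atoms.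

What does the carbonyl partner hold? In `[O:9]=[CH:8]C(F)(F)F`, C8 has a double bond to O9. Besides O9, C8 carries one hydrogen and a trifluoromethyl group.

Which groups stand on the reacting atoms? C4 bears a phenyl ring, and that ring has a methoxy group at the position opposite C4. C3 bears only its hydrogen. C2 has no substituent beyond O7 and C3. O1 and O9 each start with a single neighbour, C4 and C8 respectively.

Which bonds form? Two bonds form, O1-C8 and C2-O9, and these join the two ends of the four-atom stretch to the two atoms of the carbonyl partner. As drawn, no bond breaks.

Which bonds change order? O1-C4 drops to a single bond. C3-C2 drops to a single bond. C8-O9 drops to a single bond. C4-C3 rises to a double bond, so the carbon-carbon double bond of the product stands at a new place in the chain.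

What is the product? The molecule `COc1ccc([C:4]2=[CH:3][C:2](=[O:7])[O:9][C@@H:8](C(F)(F)F)[O:1]2)cc1` holds a six-membered ring. Going round it, one meets C4, C3, C2, O9, C8 and O1, and then C4 again. C4 keeps the methoxyphenyl group and C3 keeps its hydrogen. C2 keeps O7 as a carbonyl oxygen outside the ring. C8 now stands between O1 and O9, and it keeps its hydrogen and the trifluoromethyl group, so it has four different substituents.

A bond's progress is the share made of its change in Wiberg bond order from end to end of the path; the energies, electronic, in the gas phase, at B3LYP-D3(BJ)/def2-SVP, count from the complex of the two partners. The step has a barrier of 6.2 kcal/mol and a reaction energy of -26.6 kcal/mol. The saddle point in numbers: O1-C8 2.04 Å (bond order 0.24) and C2-O9 2.19 Å (bond order 0.15).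

There the two forming bonds have come 19% of their way on the mean; in its class, 91 steps computed alike, the median is 24% and eight of ten lie between 21% and 31%: this step lies under the lower end of that span. Halved at the median of their reaction energies, -23.1 kcal/mol, these steps show a median of 23% at the saddle points of the more downhill half and of 27% in the other half: in this class the bonds have come less far at the saddle points of the more downhill steps; this step is of the more downhill half. Three classes computed alike, in the order of their median reaction energies, each with that median and with the median of how far the bonds have come at its saddle points: a 1,3-dipolar cycloaddition of a sulfine (a thiocarbonyl oxide) to an alkyne, 524 steps: -57.1 kcal/mol, 30%; this step's class, 91 steps: -23.1 kcal/mol, 24%; a [2+2] cycloreversion of a beta-lactone to a ketene and a carbonyl compound, 164 steps: +25.2 kcal/mol, 62%. On a next step of this step's class allow for 7 points to either side of the class's median: eight of ten or more of its steps lie within that; less far the more downhill that next step is. At the more reliable ωB97M-V/def2-TZVP the median reaction energy for the 1,3-dipolar cycloaddition of a sulfine to an alkyne would be about -49 kcal/mol in place of -57.1 kcal/mol.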